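Start with the groups on the reacting atoms. In `CCO[CH:1]=[C:5](C)C`, C1 carries an ethoxy group and C5 carries two methyl groups. In `[CH:9]#[N+:2][CH2-:8]`, the three-atom unit of the hydrogen member, N2 stands between C9 and C8, C9 carries a hydrogen and C8 is a methylene end. In `C[C:9]#[N+:2][CH2-:8]`, the unit of the methyl member, C9 carries a methyl group and the rest is unchanged.

What do the two reactions do to these atoms? The drawn reactions are `[CH:9]#[N+:2][CH2-:8].CCO[CH:1]=[C:5](C)C>>CCO[C@@H:1]1[CH2:8][N:2]=[CH:9][C:5]1(C)C` and `C[C:9]#[N+:2][CH2-:8].CCO[CH:1]=[C:5](C)C>>CCO[C@H:1]1[CH2:8][N:2]=[C:9](C)[C:5]1(C)C`. The new bonds are C9-C5 and C8-C1, C5-C1 drops to a single bond, and N2-C9 drops from a triple to a double bond. Each product, such as `CCO[C@@H:1]1[CH2:8][N:2]=[CH:9][C:5]1(C)C`, has a five-membered ring. The one change therefore sits on C9, an atom that gains a bond, and that bond goes to the carbon with the two methyl groups.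

What should a methyl group on C9 do to the barrier? The forecaster expected the hydrogen member to have the lower barrier. It reasoned that the useful interaction would run from the filled orbital of C5-C1 into the empty orbital of the three-atom unit. A methyl group on C9 would push electron density into that unit and weaken this interaction. It would also stabilize the unit before reaction, and that should add to a barrier counted from the separated molecules. The forecaster thought a second effect more important. A methyl group on C9 would be pressed against the two methyl groups on C5 as the new bond closes. The forecaster concluded that these effects would give a definite gap between the members.

Unless something else is named, an energy here is an electronic energy at ωB97M-V/def2-TZVP on geometries from B3LYP-D3(BJ)/def2-SVP in the gas phase and a barrier is counted from the separated molecules. On the direction of the effect, the blind forecast that the hydrogen member would have the lower barrier does not hold: the barrier in electronic energy above the separated molecules at ωB97M-V/def2-TZVP//B3LYP-D3(BJ)/def2-SVP in the gas phase for the methyl member, 11.9 kcal/mol, is lower than that for the hydrogen member, 13.6 kcal/mol. The blind forecast of 3.0 kcal/mol for the gap by which the hydrogen member would lie below the other, both barriers taken in electronic energy above the separated molecules at ωB97M-V/def2-TZVP//B3LYP-D3(BJ)/def2-SVP in the gas phase, came out 4.7 kcal/mol too large.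

How large is the effect of the group on C9? The barrier in electronic energy above the separated molecules at ωB97M-V/def2-TZVP//B3LYP-D3(BJ)/def2-SVP in the gas phase of the methyl member lies 1.7 kcal/mol below that of the hydrogen member.

What do the two transition states look like? The charges are IAO charges and the bond orders are of Wiberg's kind, in the IAO basis, at B3LYP-D3(BJ)/def2-SVP. The change sits on C9, and the bond to ask about is C9-C5, then C8-C1. C9-C5 and C8-C1 are about equally far along at the transition state of the hydrogen member, and at the transition state of the methyl member, C9-C5 and C8-C1 are about equally far along. The transition state is early in both members. The two members are about the same in the share of its change in bond order that C9-C5 has made, the share of its change in bond order that C8-C1 has made, the charge on C5 and the charge on C1, all at the transition state.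

Where do the members part? On the atom that bears the change, the charge on C9 at the transition state of the hydrogen member, -0.10 e, is more negative than that at the transition state of the methyl member, 0.07 e. At the methylene end of the unit, the charge on C8 at the transition state of the methyl member, -0.29 e, is more negative than that at the transition state of the hydrogen member, -0.26 e.

Where does each step end? The reaction energy in electronic energy between the separate, relaxed molecules of the two sides at ωB97M-V/def2-TZVP//B3LYP-D3(BJ)/def2-SVP in the gas phase for the methyl member, -75.5 kcal/mol, is lower than that for the hydrogen member, -73.1 kcal/mol.

And the barriers on the level of the geometries? The barrier in electronic energy above the separated molecules at B3LYP-D3(BJ)/def2-SVP in the gas phase for the hydrogen member, 10.6 kcal/mol, is higher than that for the methyl member, 8.8 kcal/mol.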